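In `CC(C)C[C@H:5]1[CH2:9][C:6](=O)[CH2:2]1>>CC(C)C[CH:5]=[CH2:2].O=[C:6]=[CH2:9]`, the bonds to be broken are C9-C5 and C2-C6, and the bonds that gain double-bond character are C9-C6 and C5-C2. As drawn, from left to right, this step is a [2+2] cycloreversion of a cyclobutanone to a ketene and an alkene. The reactant, `CC(C)C[CH:5]1[CH2:9][C:6](=O)[CH2:2]1`, has a four-membered ring that runs through C5, C9, C6 and C2 and closes back on C5. C6 is the carbonyl carbon: it bears the oxygen by a double bond, and its two ring neighbours are C9 and C2. C9 and C2 are methylene groups, each bearing two hydrogens and no other substituent. C5 is bonded to both of these methylene carbons and lies across the ring from C6. It bears one hydrogen and an isobutyl group, and it is not a stereocentre: its stereo mark comes only from the labels. The branch point of the isobutyl group, with its two methyl groups, lies one carbon away from C5, and no bond of the chain changes. The two bonds that break share no atom: they are opposite edges of the ring, so the ring comes apart into two fragments. One fragment holds C6 and C9 and is ketene, `[CH2:9]=[C:6]=O`, in which C6 now bears two double bonds, one to the oxygen and one to C9. The other holds C5 and C2 and is the alkene `[CH2:2]=[CH:5]CC(C)C`, in which C2 is a terminal methylene and C5, doubly bonded to C2, still bears its hydrogen and the isobutyl group. No hydrogen changes its carbon anywhere in the step. In this class one molecule passes through the saddle point; level, geometries and harmonic frequencies: B3LYP-D3(BJ)/def2-SVP, gas phase; both barriers count from the reactant at its lowest located minimum. Vibrations keep half a quantum each even at absolute zero: the zero-point energy; its change on the way to the saddle point goes into the barrier. The barrier goes from 45.6 kcal/mol in electronic energy to 43.4 kcal/mol with zero-point energy: by -2.2 kcal/mol. 44 reactions of the class are counted: their median correction is -2.2 kcal/mol, and four of five run from -2.6 kcal/mol to -2.0 kcal/mol. What to try on a further reaction of the class: take off 2.2 kcal/mol, allow a margin of 0.4 kcal/mol; at least four cases in five stayed inside that. 45.6 kcal/mol less 2.2 kcal/mol leaves 43.4 kcal/mol; computed: 43.4 kcal/mol; the gap, 0.0 kcal/mol, lies inside the margin.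

How often such an estimate holds was counted on some computed cases of the class; for further cases it may hold less often.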